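One pair of starting structures stands at the fork of all four paths: the diene `CO[C:1]1=[CH:8]C[CH:5]=[CH:3]1` and the alkene `N#C[CH:7]=[CH2:2]`. In the five-membered ring of the diene, C1 carries the methoxy group, C1 is doubly bonded to C8, C5 is doubly bonded to C3, and a methylene group bridges C8 and C5. In the alkene, C7 carries the cyano group and C2 is the methylene end.

The ring carbons C8 and C5 are the ones that bond to the alkene, and either alkene carbon can go to either of them. In the two para paths, C8-C2 and C5-C7 form. In the two meta paths, C8-C7 and C5-C2 form. Each orientation comes in an endo and an exo form, and at every transition state the reacting atoms form a ring of six atoms. The endo para case is written `CO[C:1]1=[CH:8]C[CH:5]=[CH:3]1.N#C[CH:7]=[CH2:2]>>CO[C:1]1=[CH:3][C@@H:5]2C[C@H:8]1[CH2:2][C@@H:7]2C#N`. Whichever way round the alkene adds, C1-C3 rises to a double bond, while C8-C1, C3-C5 and C2-C7 drop to single bonds. The four products are `COC1=C[C@@H]2C[C@H]1C[C@@H]2C#N` (endo para), `COC1=C[C@H]2C[C@@H](C#N)[C@@H]1C2` (endo meta), `COC1=C[C@@H]2C[C@@H](C#N)[C@H]1C2` (exo meta) and `COC1=C[C@@H]2C[C@H]1C[C@H]2C#N` (exo para).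

Three questions stay open. How far have the two new bonds come at each transition state? How high is each barrier? What separates the paths, and by how much?

The bonds come first. Charges are IAO charges and bond orders are Wiberg bond orders in the IAO basis, at B3LYP-D3(BJ)/def2-SVP. Start with the para orientation: C8-C2 stands at 50% of its change in bond order at the transition state of the endo para path, and C5-C7 stands at 20% of its change in bond order. Its exo form has its own values: C8-C2 stands at 46% of its change in bond order at the transition state of the exo para path, and C5-C7 stands at 25% of its change in bond order. Now the meta orientation: C8-C7 stands at 32% of its change in bond order at the transition state of the endo meta path, and C5-C2 stands at 47% of its change in bond order. For its exo form, C8-C7 stands at 32% of its change in bond order at the transition state of the exo meta path, and C5-C2 stands at 47% of its change in bond order. As for the position of these saddle points along the paths, the transition state is early in all four paths.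

The heights come next. Unless something else is named, an energy here is an electronic energy at ωB97M-V/def2-TZVP on geometries from B3LYP-D3(BJ)/def2-SVP in the gas phase, and a barrier is counted from the separated molecules. Taking the paths one at a time, the calculation has a 12.8 kcal/mol barrier in electronic energy above the separated molecules at ωB97M-V/def2-TZVP//B3LYP-D3(BJ)/def2-SVP in the gas phase on the endo para path. Beside it stands a 14.6 kcal/mol barrier in electronic energy above the separated molecules at ωB97M-V/def2-TZVP//B3LYP-D3(BJ)/def2-SVP in the gas phase on the endo meta path. Then comes a 15.2 kcal/mol barrier in electronic energy above the separated molecules at ωB97M-V/def2-TZVP//B3LYP-D3(BJ)/def2-SVP in the gas phase on the exo meta path. The remaining path shows a 13.9 kcal/mol barrier in electronic energy above the separated molecules at ωB97M-V/def2-TZVP//B3LYP-D3(BJ)/def2-SVP in the gas phase on the exo para path.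

What separates the two para forms? The endo para path is favoured over the exo para path, of the paths computed. In numbers, from the endo para path to the exo para path the barrier in electronic energy above the separated molecules at ωB97M-V/def2-TZVP//B3LYP-D3(BJ)/def2-SVP in the gas phase goes up by 1.1 kcal/mol, from 12.8 kcal/mol to 13.9 kcal/mol. Across all four paths, the lowest barrier in electronic energy above the separated molecules at ωB97M-V/def2-TZVP//B3LYP-D3(BJ)/def2-SVP in the gas phase in the series is 12.8 kcal/mol, on the endo para path. The four barriers span a range of 2.4 kcal/mol between the lowest and the highest value of the barrier in electronic energy above the separated molecules at ωB97M-V/def2-TZVP//B3LYP-D3(BJ)/def2-SVP in the gas phase in the series. Within the endo pair, from the endo para path to the endo meta path the barrier in electronic energy above the separated molecules at ωB97M-V/def2-TZVP//B3LYP-D3(BJ)/def2-SVP in the gas phase goes up by 1.8 kcal/mol, from 12.8 kcal/mol to 14.6 kcal/mol. And the exo para path beside the endo meta path? The barrier in electronic energy above the separated molecules at ωB97M-V/def2-TZVP//B3LYP-D3(BJ)/def2-SVP in the gas phase on the exo para path, 13.9 kcal/mol, and that on the endo meta path, 14.6 kcal/mol, are about the same.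

Do the products differ in energy? In rising order of the reaction energy in electronic energy between the separate, relaxed molecules of the two sides at ωB97M-V/def2-TZVP//B3LYP-D3(BJ)/def2-SVP in the gas phase: the endo para path, -33.6 kcal/mol, and the exo para path, -33.4 kcal/mol, and the endo meta path, -32.8 kcal/mol, and the exo meta path, -32.7 kcal/mol, about the same.

How do the two new bonds compare in the para transition states? At the transition state of the endo para path, C5-C7 is less advanced than C8-C2. Likewise, at the transition state of the exo para path, C5-C7 is less advanced than C8-C2.

What charge do the two alkene carbons carry at these saddle points? The calculation has -0.23 e on C2 at the transition state of the endo para path and -0.27 e on C7. The exo para case shows -0.24 e on C2 at the transition state of the exo para path and -0.25 e on C7. The meta orientation has -0.21 e on C7 at the transition state of the endo meta path and -0.27 e on C2, and its exo form has -0.20 e on C7 at the transition state of the exo meta path and -0.27 e on C2.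

And the two para barriers at the level of the geometries? The calculation has a 6.2 kcal/mol barrier in electronic energy above the separated molecules at B3LYP-D3(BJ)/def2-SVP in the gas phase on the endo para path, beside a 7.9 kcal/mol barrier in electronic energy above the separated molecules at B3LYP-D3(BJ)/def2-SVP in the gas phase on the exo para path.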